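Which number is "the barrier" of this step, when one saddle point seems to carry several?

Look at what has to happen to the bonds in `N#Cc1cccc([C:1]#[N+:4][O-:9])c1.C/[CH:6]=[CH:3]\C=O>>C[C@@H:6]1[O:9][N:4]=[C:1](c2cccc(C#N)c2)[C@@H:3]1C=O`. Two new bonds have to form, C1-C3 and O9-C6. As drawn, C3-C6 drops to a single bond and C1-N4 goes from triple to double. C1 carries the benzene ring with its cyano group, C3 carries the aldehyde group, and C6 carries the methyl group. The drawn product has a ring of five atoms: C1, C3, C6, O9 and N4. At the transition state the reacting atoms form a ring of the same size, with the carbonyl group on C3 s-trans.

The step drawn here, read from left to right, is a 1,3-dipolar cycloaddition of a nitrile oxide to an alkene.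

So what should we ask? How high is the saddle point? From which starting point is it counted? What becomes of the number when the level of theory or the surrounding medium is changed?

Let us settle the ground before any energy: the setting, unless another is named: electronic energy, ωB97M-V/def2-TZVP//B3LYP-D3(BJ)/def2-SVP, the gas phase, with a barrier measured from the separated molecules. On that ground, the calculation finds a barrier of 9.5 kcal/mol at ωB97M-V/def2-TZVP//B3LYP-D3(BJ)/def2-SVP in the gas phase, in electronic energy, above the separated molecules.

Now move the zero. The two partners also form a complex at the reactant end of the path, and that minimum is a starting point of its own. That zero gives a barrier of 17.5 kcal/mol at ωB97M-V/def2-TZVP//B3LYP-D3(BJ)/def2-SVP in the gas phase, in electronic energy, above the complex of the two partners.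

The distance between the two zeros can also be read at the level of the geometry. Counted from the complex of the two partners the barrier in electronic energy at B3LYP-D3(BJ)/def2-SVP in the gas phase is 9.6 kcal/mol higher than counted from the separated molecules. Keep basis-set superposition in mind: with a double-zeta basis, partners that sit close use each other's basis functions, so the complex and the saddle point both come out a few kcal/mol too low relative to the separated molecules.

Next, hold the structures still and change the level. One set of structures, the saddle point and the minima on both sides as optimised at B3LYP-D3(BJ)/def2-SVP, gives a barrier in electronic energy above the separated molecules in the gas phase of 6.0 kcal/mol at B3LYP-D3(BJ)/def2-SVP, 11.9 kcal/mol at B3LYP/6-31G(d), 8.5 kcal/mol at M06-2X/6-31G(d), 9.7 kcal/mol at ωB97X-D/def2-SVP and 9.5 kcal/mol at ωB97M-V/def2-TZVP.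

Take each of these against the level of the geometry. Set against B3LYP-D3(BJ)/def2-SVP, B3LYP/6-31G(d)//B3LYP-D3(BJ)/def2-SVP raises the barrier, counted from the separated molecules, by 5.9 kcal/mol; both barriers are in electronic energy in the gas phase. In the same way, set against B3LYP-D3(BJ)/def2-SVP, M06-2X/6-31G(d)//B3LYP-D3(BJ)/def2-SVP raises the barrier, counted from the separated molecules, by 2.5 kcal/mol; both barriers are in electronic energy in the gas phase. Likewise, set against B3LYP-D3(BJ)/def2-SVP, ωB97X-D/def2-SVP//B3LYP-D3(BJ)/def2-SVP raises the barrier, counted from the separated molecules, by 3.7 kcal/mol; both barriers are in electronic energy in the gas phase.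

What about a continuum around the molecules? Take acetonitrile: going from the gas phase to a conductor-like polarizable continuum model of acetonitrile at B3LYP-D3(BJ)/def2-SVP, in electronic energy, raises the barrier, counted from the separated molecules, by 2.4 kcal/mol. The other model of that medium belongs beside it: going from the gas phase to the SMD (solvation model based on density) continuum model of acetonitrile at B3LYP-D3(BJ)/def2-SVP, in electronic energy, raises the barrier, counted from the separated molecules, by 2.3 kcal/mol. Then take toluene: going from the gas phase to a conductor-like polarizable continuum model of toluene at B3LYP-D3(BJ)/def2-SVP, in electronic energy, raises the barrier, counted from the separated molecules, by 1.2 kcal/mol. Its second model completes the set: going from the gas phase to the SMD (solvation model based on density) continuum model of toluene at B3LYP-D3(BJ)/def2-SVP, in electronic energy, raises the barrier, counted from the separated molecules, by 2.0 kcal/mol.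

Where does the step lead? The step shows a -30.9 kcal/mol reaction energy at B3LYP-D3(BJ)/def2-SVP in the gas phase, in electronic energy, between the minima at the two ends of the path. It also shows a -41.1 kcal/mol reaction energy at ωB97M-V/def2-TZVP//B3LYP-D3(BJ)/def2-SVP in the gas phase, in electronic energy, between the minima at the two ends of the path.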